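`Fc1cccc([N:3]=[N+:2]=[N-:8])c1.C[C:5]([N+](=O)[O-])=[CH2:4]`

Notes to self: one step, worked through from the drawing. C5 carries a methyl group and a nitro group, and C4 is a plain methylene end. N3 carries the fluorinated aryl ring, N8 is the terminal nitrogen and N2 sits between them. The whole step as drawn: `Fc1cccc([N:3]=[N+:2]=[N-:8])c1.C[C:5]([N+](=O)[O-])=[CH2:4]>>C[C@:5]1([N+](=O)[O-])[N:8]=[N:2][N:3](c2cccc(F)c2)[CH2:4]1`. Partner A is `[N-:8]=[N+:2]=[N:3]c1cccc(F)c1`, which bears N2, N3 and N8, and partner B is `[CH2:4]=[C:5](C)[N+](=O)[O-]`, which bears C4 and C5.

As drawn, from left to right, this step is a 1,3-dipolar cycloaddition of an azide to an alkene.

Two bonds form, N3-C4 and N8-C5. C4-C5 drops to a single bond, and N3-N2 drops to a single bond as well. The product is a five-membered ring of three nitrogens and two carbons. C5 ends up as a ring carbon still holding both its groups.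

What to make of this before seeing any numbers? From the structures one would expect the nitro group to leave the alkene short of electrons. The forecaster reasoned that the azide would then donate into the empty orbital of the alkene. It reasoned that this orbital would sit mainly on C4 and that the donating orbital would lean toward N3. The methyl and nitro groups should get in the way at C5. The forecaster concluded that N3-C4 would be the bond further along at the transition state. N8-C5 was expected to stay clearly longer there. For the climb, the forecaster reasoned that the two molecules would have to lose freedom of motion and that the azide would have to bend. It expected the nitro group to ease the electronic barrier, and the groups on C5 should add some cost back.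

Now the saddle point. The optimised structure has 2.06 Å for N3-C4 and 2.21 Å for N8-C5 at the transition state. The forecast of 2.10 Å for N3-C4 came out 0.04 Å too long, which counts as a hit. The forecast of 2.60 Å for N8-C5 came out 0.39 Å too long. For scale, the end of the path has an N3-C4 distance of 1.46 Å at the product end of the path and an N8-C5 distance of 1.49 Å.

Bond orders are Wiberg bond orders in the IAO basis and charges are IAO charges, at B3LYP-D3(BJ)/def2-SVP. How far have the bonds come at the saddle point? The new bonds stand at N3-C4 with a bond order of 0.38 at the transition state and N8-C5 with a bond order of 0.31. The drawn multiple bonds of the partners stand at C4-C5 with a bond order of 1.48 and N3-N2 with a bond order of 1.38. In terms of the way travelled, N3-C4 has covered 39% of the way to its product bond order, and N8-C5 has covered 31% of the way to its product bond order. On average the two forming bonds stand at 35% of their change in bond order, and the transition state is early. The calculation also assigns a synchronicity of 0.89 at the transition state. The path runs in one stage.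

Now the comparison of the two forming bonds. The blind forecast that N3-C4 would be further along than N8-C5 at the transition state has the numbers leaning in its favour: they put N3-C4 ahead, though not by enough on every measure for a firm call.

Energies next, and one convention for all of them: energies are given in free energy (low modes after Grimme, 1 M) at ωB97M-V/def2-TZVP//B3LYP-D3(BJ)/def2-SVP in the gas phase, unless something else is named, and a barrier is counted from the complex of the two partners. What does it cost to bend each partner into shape? The electronic distortion energy of partner A at B3LYP-D3(BJ)/def2-SVP in the gas phase, 20.3 kcal/mol, is larger than that of partner B, 8.2 kcal/mol. Against that cost stands an electronic interaction energy of -16.6 kcal/mol between the two distorted partners at the transition state at B3LYP-D3(BJ)/def2-SVP in the gas phase. The 20.3 kcal/mol of electronic energy to distort partner A, the 8.2 kcal/mol of electronic energy to distort partner B and the electronic interaction energy of -16.6 kcal/mol between them add up to the barrier of 11.9 kcal/mol in electronic energy above the separated molecules at B3LYP-D3(BJ)/def2-SVP in the gas phase.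

How high is the climb from the complex? The calculation arrives at a barrier of 24.3 kcal/mol in free energy (low modes after Grimme, 1 M) above the complex of the two partners at ωB97M-V/def2-TZVP//B3LYP-D3(BJ)/def2-SVP in the gas phase. The blind forecast of 21.0 kcal/mol for the barrier in free energy (low modes after Grimme, 1 M) above the complex of the two partners at ωB97M-V/def2-TZVP//B3LYP-D3(BJ)/def2-SVP in the gas phase came out 3.3 kcal/mol too low.

And where does the step end? The path closes with a reaction energy of -19.4 kcal/mol in free energy (low modes after Grimme, 1 M) between the minima at the two ends of the path at ωB97M-V/def2-TZVP//B3LYP-D3(BJ)/def2-SVP in the gas phase.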